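Look at the groups in `CC/[CH:8]=[N+:9](/C)[O-:6].C[C:5](C(F)F)=[CH2:7]>>CC[C@@H:8]1[N:9](C)[O:6][C@@:5](C)(C(F)F)[CH2:7]1`. C8 carries an ethyl group and a hydrogen, and N9, next to it, carries a methyl group and O6. On the other partner, C5 carries a methyl group and a difluoromethyl group, while C7 is a methylene end. C8-C7 and O6-C5 form, C8-N9 and C7-C5 drop to a single bond, and a ring of five atoms closes through C8, N9, O6, C5 and C7. As drawn, from left to right, this step is a 1,3-dipolar cycloaddition of a nitrone to an alkene.

A chemist planning this step asks how high its barrier is. Which kind of energy goes into that figure, and from which starting point is it counted?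

The setting, unless another is named: electronic energy, ωB97M-V/def2-TZVP//B3LYP-D3(BJ)/def2-SVP, the gas phase, with a barrier measured from the separated molecules. For this pair the calculation finds a barrier of 12.3 kcal/mol above the separated molecules, in electronic energy at ωB97M-V/def2-TZVP//B3LYP-D3(BJ)/def2-SVP in the gas phase. Zero-point energy comes next, and with it the saddle point sits at a barrier of 13.6 kcal/mol above the separated molecules, in electronic energy with zero-point energy at ωB97M-V/def2-TZVP//B3LYP-D3(BJ)/def2-SVP in the gas phase. Enthalpy gives a barrier of 13.0 kcal/mol above the separated molecules, in enthalpy at ωB97M-V/def2-TZVP//B3LYP-D3(BJ)/def2-SVP in the gas phase.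

The free energy of activation is the free-energy gap between the saddle point and its starting point, the quantity that goes into a rate constant. The free-energy count opens with a barrier of 27.1 kcal/mol above the separated molecules, in free energy (harmonic, 1 atm) at ωB97M-V/def2-TZVP//B3LYP-D3(BJ)/def2-SVP in the gas phase. Treating the low modes after Grimme brings a barrier of 27.5 kcal/mol above the separated molecules, in free energy (low modes after Grimme, 1 atm) at ωB97M-V/def2-TZVP//B3LYP-D3(BJ)/def2-SVP in the gas phase. A change of standard state, with the harmonic treatment, brings a barrier of 25.2 kcal/mol above the separated molecules, in free energy (harmonic, 1 M) at ωB97M-V/def2-TZVP//B3LYP-D3(BJ)/def2-SVP in the gas phase. The same standard state with the low modes after Grimme brings a barrier of 25.6 kcal/mol above the separated molecules, in free energy (low modes after Grimme, 1 M) at ωB97M-V/def2-TZVP//B3LYP-D3(BJ)/def2-SVP in the gas phase.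

Every figure so far starts from the separated molecules. The two partners also form a complex, and that minimum at the reactant end of the path is a starting point of its own. From there the calculation gives a barrier of 19.3 kcal/mol above the complex of the two partners, in electronic energy at ωB97M-V/def2-TZVP//B3LYP-D3(BJ)/def2-SVP in the gas phase. In free energy the same zero yields a barrier of 21.0 kcal/mol above the complex of the two partners, in free energy (low modes after Grimme, 1 M) at ωB97M-V/def2-TZVP//B3LYP-D3(BJ)/def2-SVP in the gas phase. How far apart do the two zeros lie? Counted from the complex of the two partners the barrier in electronic energy at B3LYP-D3(BJ)/def2-SVP in the gas phase is 10.3 kcal/mol higher than counted from the separated molecules. One caution: in a basis of this size each partner borrows the other's basis functions once the two are close, which lowers the complex and the transition state by a few kcal/mol against the separated molecules (basis-set superposition).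

Where does the step lead? The path has a reaction energy that comes to -26.8 kcal/mol between the minima at the two ends of the path, in electronic energy at ωB97M-V/def2-TZVP//B3LYP-D3(BJ)/def2-SVP in the gas phase. It also has a reaction energy that comes to -21.4 kcal/mol between the minima at the two ends of the path, in electronic energy at B3LYP-D3(BJ)/def2-SVP in the gas phase.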